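How high is the barrier of this step, and how long are the reacting bonds at its transition state?

Look at the drawn structures: `c1cccc[c:2]1[CH2:3]N(C)CC[C@@H]1CN(C(=S)c2c(nccc2)O1)C.c12c(cccc2)C([N:4](C1=O)[O:8])=O>>C1(=S)c2c(O[C@H](CCN([CH:3][c:2]3ccccc3)C)CN1C)nccc2.c1c2C(=O)[N:4](C(=O)c2ccc1)[OH:8]`. In the substrate, C3 is bonded to the amine nitrogen and to C2 of the phenyl ring, and it carries H3. The amine nitrogen also bears a methyl group and a two-carbon chain to the ring system with the carbon-sulfur double bond, and that part is drawn unchanged. In the phthalimide oxyl, O8 is bonded to N4, and N4 is bonded to both carbonyl carbons. On the right, the former H3 sits on O8 and C3 is a carbon radical. The C3-H3 bond breaks and the H3-O8 bond forms.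

Read left to right, the step is a hydrogen atom transfer to the phthalimide N-oxyl radical.

The forecaster was shown the structures, the bonds that change, the method and the questions, but no number. The forecaster reasoned that C3 would be activated twice. It reasoned that the radical on C3 should spread into the phenyl ring through C2 and should also draw on the lone pair of the adjacent nitrogen. The forecaster thought that the C3-H3 bond should therefore be unusually weak, and it judged the H3-O8 bond of the product to be fairly strong. The forecaster argued that electron density should flow toward the oxyl at the saddle point, and it expected this flow to help as well. The forecaster assumed that the flexible chain should let the nitrogen lone pair align with the breaking bond. The forecaster expected the free energy barrier to lie slightly above the electronic one, because the partners should stiffen at the saddle point. The forecaster concluded that the transition state should be somewhat early. C3-H3 should stay close to its normal length, and H3-O8 should stay long measured against its final length. From this the forecaster inferred one figure for the barrier and one length for each of these two bonds.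

Now the calculation: the scale is gas-phase free energy (low modes treated after Grimme, 298 K, 1 atm), from the partners' complex. The origin of both energies and geometries is OrbMol v2 (a neural network potential). The potential approximates ωB97M-V with def2-TZVPD. The electronic energies were corrected by a small network taught on like steps at the potential's target DFT level.

This step needs a barrier of 17.7 kcal/mol. The blind forecast of 8.0 kcal/mol for the barrier proved 9.7 kcal/mol too low. The balance of the step is a reaction energy that comes to -0.7 kcal/mol from start to end of the path, where the products stay together as one complex. The start is one located arrangement of the partners, in one conformer, which need not be the lowest.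

Now the geometry around the reacting atoms. The link between C3 and the phenyl ring shows C3-C2 of length 1.52 Å at the reactant end of the path, C3-C2 measuring 1.50 Å at the saddle point and C3-C2 measuring 1.41 Å at the path's product end. The oxyl's own bond shows N4-O8 measuring 1.25 Å at the reactant end, N4-O8 measuring 1.32 Å at the transition state and N4-O8 measuring 1.36 Å at the product end of the path.

For the carbon's hold on the moving hydrogen, the optimised structures show a C3-H3 length of 1.10 Å at the start of the path and C3-H3 measuring 1.25 Å at the transition state. The forecast of 1.24 Å for C3-H3 came out 0.01 Å too short.

For the oxygen's hold on that hydrogen, they show H3-O8 measuring 0.98 Å at the end of the path and H3-O8 measuring 1.38 Å at the saddle point. The forecast of 1.30 Å for H3-O8 came out 0.08 Å too short. The drawing leaves out a hydrogen bond from the former H3 to a nitrogen (one bond from C3), present at the end. The thermal terms come from the potential without the correction.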